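Let us put the two molecules side by side and read what is drawn. The imine is `C[N:8]=[CH2:5]`: N8 carries a methyl group and is doubly bonded to C5, a methylene end with two hydrogens of its own. The other molecule is `[NH2:3][NH2:2]`: N2 and N3 are joined by a single bond, and each nitrogen carries two hydrogens. The products are `C[NH:8][CH3:5]` and `[H]/[N:3]=[N:2]/[H]`. So four bonds to hydrogen are at stake. N2-H2 breaks and N8-H2 forms. H3-N3 breaks and C5-H3 forms. On the drawing, C5-N8 drops to a single bond and N2-N3 rises to a double bond. Counting round, we pass C5, H3, N3, N2, H2 and N8, so the reacting atoms close a ring of six.

What would one expect from the structures alone? The forecaster reasoned that the two hydrogens are unlike each other. It reasoned that H2 travels between two nitrogens, toward a lone pair on N8, and that this transfer should be the easy one. The forecaster thought that the methyl group on N8 would help by making that nitrogen a stronger base. It expected carbon to be a poor place for H3 to land until the double bond of the imine had been polarized. The forecaster therefore expected N2-H2 to stretch ahead of the growth of N8-H2, with H3 moving afterwards, and it expected a path through one saddle point that would run in two stages. It argued that a strong bond to hydrogen in the donor would cost energy, and that the new double bond between the nitrogens would give only part of its reward at the saddle point. The forecaster judged that an easy six-ring should keep the cost within bounds. It expected the transition state to be central.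

Now we walk the path. Two conventions before any number: energies are given in electronic energy at B3LYP-D3(BJ)/def2-SVP in the gas phase, unless something else is named, and a barrier is counted from the complex of the two partners. And by bond order is meant the Wiberg bond order in the IAO basis.

We look at the two hydrogens while each still sits on its own nitrogen, and we ask where the imine atoms stand: at 24% of the stretch of the path in which the bonds change the electronic energy at B3LYP-D3(BJ)/def2-SVP in the gas phase is 12.9 kcal/mol above the complex of the two partners, with C5-H3 at 1.79 Å (bond order 0.09), N8-H2 at 1.60 Å (0.14), H3-N3 at 1.06 Å (0.83), N2-H2 at 1.04 Å (0.78).

How high is the top? The calculation gives a barrier of 29.1 kcal/mol in electronic energy above the complex of the two partners at B3LYP-D3(BJ)/def2-SVP in the gas phase. On the same geometries, the calculation gives a barrier of 40.5 kcal/mol in electronic energy above the complex of the two partners at ωB97M-V/def2-TZVP//B3LYP-D3(BJ)/def2-SVP in the gas phase. On the height, the blind forecast of 31.0 kcal/mol for the barrier in electronic energy above the complex of the two partners at B3LYP-D3(BJ)/def2-SVP in the gas phase came out 1.9 kcal/mol too high, which counts as a hit.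

Where along the stretch does that top sit? On its place, the blind forecast that the transition state would be central holds: judged by how far the bond changes have come, the transition state is central.

Next we look at the far end, where both hydrogens are to be sought on the amine side: at 97% of the stretch of the path in which the bonds change the electronic energy at B3LYP-D3(BJ)/def2-SVP in the gas phase is 8.1 kcal/mol above the complex of the two partners, with C5-H3 at 1.12 Å (bond order 0.88), N8-H2 at 1.02 Å (0.85), H3-N3 at 1.90 Å (0.07), N2-H2 at 1.89 Å (0.07).

Two questions about the way between remain. On the sequence, the blind forecast that N2-H2 would change before N8-H2 along the path stays open: the calculation does not settle it. On the shape of the path, the forecast that the path would run in two stages does not hold: the path runs in one stage.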